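`C[C:4](Cl)=[C:2]=O.CC(C)[C:7](C)=[C:5]=O`

The drawing puts a methyl group and a chlorine atom on C4, and a methyl group and an isopropyl group on C7: `C[C:4](Cl)=[C:2]=O.CC(C)[C:7](C)=[C:5]=O>>CC(C)[C@@:7]1(C)[C:2](=O)[C@:4](C)(Cl)[C:5]1=O`.

As drawn, from left to right, this step is a [2+2] cycloaddition of two ketenes to a cyclobutane-1,3-dione.

Which atoms belong to which ketene? In `C[C:4](Cl)=[C:2]=O`, C4 is double-bonded to the carbonyl carbon C2. In `CC(C)[C:7](C)=[C:5]=O`, C7 is double-bonded to the carbonyl carbon C5.

Which bonds are new? Two bonds form, and each links one ketene to the other. C4-C5 joins the carbon that bears the chlorine atom to the carbonyl carbon of the partner. C2-C7 joins the carbonyl carbon of the chlorinated ketene to the carbon that bears the isopropyl group.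

What happens to the cumulated double bonds? C4-C2 drops to a single bond, and C7-C5 drops to a single bond.

What does the product look like? In `CC(C)[C@@:7]1(C)[C:2](=O)[C@:4](C)(Cl)[C:5]1=O`, the ring runs C7, C2, C4, C5 and back to C7, with ketone groups at C2 and C5. C4 lies across the ring from C7, and both are drawn as stereocentres.

As its zero a barrier has the separated molecules; the structures are the gas-phase ones throughout, and a solvent model is laid on them in single-point calculations; barriers are told in electronic energy, at B3LYP-D3(BJ)/def2-SVP.

This step has a barrier of 15.9 kcal/mol in the gas phase and one of 13.5 kcal/mol in a conductor-like polarizable continuum model of acetonitrile, and the shift is -2.4 kcal/mol.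

Among the steps counted for the class, 45 in all, the barrier shifts by a median of -4.7 kcal/mol, in eight of ten steps by -6.5 kcal/mol to -3.3 kcal/mol; this step is not one of the counted; it lies above that span.

Where a further step of this class comes in, its barrier in the gas phase less 4.7 kcal/mol stands for the one in the conductor-like model of acetonitrile; the margin on that is 1.8 kcal/mol, the span's greatest distance from the median; such a margin leaves the continuum model's own error aside.

Worked through for this step, 15.9 kcal/mol less 4.7 kcal/mol equals 11.2 kcal/mol; in the conductor-like model of acetonitrile the calculation finds 13.5 kcal/mol; the two lie 2.3 kcal/mol apart, outside the margin; with nothing taken off the gap would be 2.4 kcal/mol.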